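`N[C:5](C[CH2:6][C:1](=O)O)=[C:2](O)O`

A: Start with the bonds. C6-C5 forms and C2-C1 forms, while C6-C1 breaks. The reactant is `N[C:5](C[CH2:6][C:1](=O)O)=[C:2](O)O`, the product `N[C:5]1([C:2](O)(O)[C:1](=O)O)C[CH2:6]1`.

B: So the carboxyl carbon C1 leaves the methylene C6 and ends up on C2, the carbon that carries two hydroxyl groups?

A: Yes. And C6, once freed, bonds to C5, the carbon that bears the amino group. C5 is already linked to C6 through the other methylene, so a three-membered ring closes in the product.

B: What about C2-C5?

A: Drawn double in the reactant; C2-C5 drops to a single bond in the product. All of this happens in the same step.

B: And the reacting atoms at the saddle point?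

A: C1, C2, C5 and C6 form a ring of four atoms there.

B: Then the open questions are plain. How high is the barrier for such an exchange, and how does the number differ from one level of theory to another? Where do the geometries come from?

A: The saddle point and the minima on both sides were optimised at one level, and every other level is a single point on those geometries. The convention is this: barriers are counted from the minimum at the reactant end of the path; unless something else is named they are given in electronic energy, in the gas phase, at B3LYP-D3(BJ)/def2-SVP.

B: Give me the barriers, level by level.

A: For this migration, on the geometries optimised at B3LYP-D3(BJ)/def2-SVP, the saddle point's and those of the minima on both sides, the barrier in electronic energy above the minimum at the reactant end of the path in the gas phase comes to 56.9 kcal/mol at B3LYP-D3(BJ)/def2-SVP, 58.5 kcal/mol at B3LYP/def2-SVP, 59.2 kcal/mol at M06-2X/def2-TZVP and 58.1 kcal/mol at ωB97M-V/def2-TZVP.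

B: Is the three-membered product above or below the reactant?

A: At the level of the geometries the calculation finds a reaction energy in electronic energy between the minima at the two ends of the path at B3LYP-D3(BJ)/def2-SVP in the gas phase that comes to 15.9 kcal/mol. The first single point yields a reaction energy in electronic energy between the minima at the two ends of the path at B3LYP/def2-SVP//B3LYP-D3(BJ)/def2-SVP in the gas phase that comes to 16.4 kcal/mol. Next comes a reaction energy in electronic energy between the minima at the two ends of the path at M06-2X/def2-TZVP//B3LYP-D3(BJ)/def2-SVP in the gas phase that comes to 11.3 kcal/mol. The remaining level has a reaction energy in electronic energy between the minima at the two ends of the path at ωB97M-V/def2-TZVP//B3LYP-D3(BJ)/def2-SVP in the gas phase that comes to 11.9 kcal/mol.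

B: Now the shifts of the barrier against the geometry's own level, in the same order.

A: To begin, set against B3LYP-D3(BJ)/def2-SVP, B3LYP/def2-SVP//B3LYP-D3(BJ)/def2-SVP raises the barrier, counted from the minimum at the reactant end of the path, by 1.5 kcal/mol, both in electronic energy in the gas phase. Then, set against B3LYP-D3(BJ)/def2-SVP, M06-2X/def2-TZVP//B3LYP-D3(BJ)/def2-SVP raises the barrier, counted from the minimum at the reactant end of the path, by 2.3 kcal/mol, both in electronic energy in the gas phase. Finally, set against B3LYP-D3(BJ)/def2-SVP, ωB97M-V/def2-TZVP//B3LYP-D3(BJ)/def2-SVP raises the barrier, counted from the minimum at the reactant end of the path, by 1.2 kcal/mol, both in electronic energy in the gas phase.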